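Question: how high is the barrier of the step `C1CC1[N+:7](=[CH2:4])[O-:8].Fc1ccccc1[C:3]#[CH:5]>>Fc1ccccc1[C:3]1=[CH:5][CH2:4][N:7](C2CC2)[O:8]1`, how long are its forming bonds at the transition state, and where on the path does that transition state sit?

On seeing the structures the forecaster thought that the nitrone would act as the three-atom component through C4, N7 and O8 and add across the alkyne triple bond in a single concerted event. As drawn, from left to right, this step is a 1,3-dipolar cycloaddition of a nitrone to an alkyne. Partner A is `[CH2:4]=[N+:7]([O-:8])C1CC1`, which bears C4, N7 and O8, and partner B is `[CH:5]#[C:3]c1ccccc1F`, which bears C3 and C5.

The drawn structures give the frame of the answer. C4-C5 and O8-C3 form, C4-N7 drops to a single bond, and C5-C3 drops to a double bond. The new ring holds five atoms: C3, C5, C4, N7 and O8. C3 carries the fluorophenyl ring, and the cyclopropyl group stands on N7.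

The forecaster reasoned that the linear alkyne must bend on the way to the ring, and it judged that this bending would add to the barrier. It expected the aryl ring on C3 to conjugate with the developing double bond and to lower the barrier modestly. The cyclopropyl group was thought to be a small spectator. For the transition state the forecaster expected a concerted but asynchronous passage. It reasoned that the oxygen end would be the softer and later-forming bond, so C4-C5 should be the more advanced of the two. It expected both distances to remain well beyond final bond lengths while the alkyne had already bent noticeably. The forecaster concluded that the transition state would sit midway along the path and be central.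

The calculation locates a saddle point with a single imaginary frequency of 410i cm-1, and the path runs in one stage. The optimised structure has C4-C5 measuring 2.06 Å at the transition state. The forecast of 2.20 Å for C4-C5 is 0.14 Å longer than the calculated value and counts as a hit. The other forming bond is O8-C3 measuring 2.37 Å. The forecast of 2.35 Å for O8-C3 is 0.02 Å shorter than the calculated value and counts as a hit. The closed ring has C4-C5 measuring 1.50 Å at the product end of the path and O8-C3 measuring 1.38 Å.

For the energies, here the level is ωB97M-V/def2-TZVP//B3LYP-D3(BJ)/def2-SVP in the gas phase, energies are told in free energy (harmonic, 1 atm) and a barrier is measured from the complex of the two partners, save where something else is named. The orbitals of the partners open this part: the gap from the HOMO of partner A to the LUMO of partner B at B3LYP-D3(BJ)/def2-SVP, 4.9 eV, is smaller than the gap from the HOMO of partner B to the LUMO of partner A at B3LYP-D3(BJ)/def2-SVP, 5.9 eV. Bending each partner into its transition-state shape costs energy, and the electronic distortion energy of partner B at B3LYP-D3(BJ)/def2-SVP in the gas phase, 8.9 kcal/mol, is smaller than that of partner A, 11.2 kcal/mol. With the interaction included, the 11.2 kcal/mol of electronic energy to distort partner A, the 8.9 kcal/mol of electronic energy to distort partner B and the electronic interaction energy of -14.0 kcal/mol between them add up to the barrier of 6.1 kcal/mol in electronic energy above the separated molecules at B3LYP-D3(BJ)/def2-SVP in the gas phase. The barrier that the question asks about is a 21.4 kcal/mol barrier at ωB97M-V/def2-TZVP//B3LYP-D3(BJ)/def2-SVP in the gas phase, in free energy (harmonic, 1 atm), above the complex of the two partners. The blind forecast of 23.0 kcal/mol for the barrier in free energy (harmonic, 1 atm) above the complex of the two partners at ωB97M-V/def2-TZVP//B3LYP-D3(BJ)/def2-SVP in the gas phase lies 1.6 kcal/mol over the calculated value and counts as a hit. The path closes with a -37.6 kcal/mol reaction energy at ωB97M-V/def2-TZVP//B3LYP-D3(BJ)/def2-SVP in the gas phase, in free energy (harmonic, 1 atm), between the minima at the two ends of the path.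

How far have the bonds come at the saddle point? Bond orders are Wiberg bond orders in the IAO basis and charges are IAO charges, at B3LYP-D3(BJ)/def2-SVP. The two forming bonds show C4-C5 with a bond order of 0.42 at the transition state and O8-C3 with a bond order of 0.21. The bonds already present in the partners show C4-N7 with a bond order of 1.35, C5-C3 with a bond order of 2.45 and N7-O8 with a bond order of 1.27. In terms of progress, C4-C5 has covered 41% of the way to its product bond order, and O8-C3 has covered 20% of the way to its product bond order. The two forming bonds have made 31% of their change in bond order on average. Motion at the saddle point adds a second measure: of the stretching of the two forming bonds in the imaginary mode, C4-C5 makes up 85%. Along the path O8-C3 lags behind C4-C5. The position of the saddle point is the remaining question: the blind forecast that the transition state would be central does not hold: the saddle point is early.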